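`C[O:7][CH:3](N)[CH:8]1C[C:9]1(C)C`

Notes on a ring swap, reading the drawing first. C3 carries a methoxy group through O7, an amino group and one hydrogen, and it hangs on C8, a carbon of a cyclopropane. C9, the next ring carbon, carries two methyl groups, and the third ring atom is a methylene. The step as drawn: `C[O:7][CH:3](N)[CH:8]1C[C:9]1(C)C>>C[O:7][CH:8]1C[C:9](C)(C)[CH:3]1N`. C9-C3 and C8-O7 form, while C9-C8 and C3-O7 break. The three-membered ring becomes a four-membered ring, and the methoxy group ends up on C8, with the amino group still on C3.

The forecaster reasoned that C3-O7 would ionize first, with the amino group on C3 donating its lone pair and the departing oxygen staying close. It expected the C9-C8 bond to swing toward C3 once C3 turned electron poor. That swing would form C9-C3 and shift the positive charge onto C8. The oxygen should then close onto C8. The forecaster reasoned that separating the charge would be costly and that the amino group and the nearby oxygen would keep the barrier below a free ionization. C3-O7 should stretch well ahead of any C9-C3 bonding. The transition state should lie near the middle of the path at the point of maximal charge separation. The path should run in two stages: ionization, then ring expansion with recapture of the oxygen.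

Now the calculation. Unless something else is named, an energy here is an electronic energy at B3LYP-D3(BJ)/def2-SVP in the gas phase, and a barrier is counted from the minimum at the reactant end of the path. Also, by bond order is meant the Wiberg bond order in the IAO basis.

Look at C9-C8 and C3-O7 here: 49% into the stretch of the path in which the bonds change, the electronic energy at B3LYP-D3(BJ)/def2-SVP in the gas phase stands at 74.9 kcal/mol above the minimum at the reactant end of the path; C9-C3 is 2.60 Å long (bond order 0.16), C8-O7 is 2.01 Å long (0.24), C9-C8 is 1.95 Å long (0.41), C3-O7 is 2.37 Å long (0.16).

Where is the transition state? The transition state lies at 52% of the stretch of the path in which the bonds change. The reacting atoms C3, O7, C8 and C9 form a ring of four atoms there. The blind forecast that the transition state would be central holds: the four forming and breaking bonds have made 51% of their change in bond order at the transition state, on average: by that measure (under 40% early, over 60% late) it is central; where it lies on the way, in per cent of the stretch, is another measure.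

How high is the barrier? The climb comes out as an 84.9 kcal/mol barrier in electronic energy above the minimum at the reactant end of the path at ωB97M-V/def2-TZVP//B3LYP-D3(BJ)/def2-SVP in the gas phase. Beside it stands a 75.3 kcal/mol barrier in electronic energy above the minimum at the reactant end of the path at B3LYP-D3(BJ)/def2-SVP in the gas phase. The blind forecast of 45.0 kcal/mol for the barrier in electronic energy above the minimum at the reactant end of the path at B3LYP-D3(BJ)/def2-SVP in the gas phase came out 30.3 kcal/mol too low.

Do the bonds change together or one after the other? The blind forecast that C3-O7 would change before C9-C3 along the path holds: along the path C9-C3 lags behind C3-O7. C3-O7 reaches half of its change at 24% of the stretch of the path in which the bonds change, and C9-C3 reaches half of its change at 67% of that stretch. Along the path C3-O7 changes before C9-C8, and along the path C8-O7 lags behind C3-O7.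

How many stages does the path have? The blind forecast that the path would run in two stages does not hold: the path has a single stage.

Now C8-O7 and C9-C3, the two new bonds: 74% into the stretch of the path in which the bonds change, the electronic energy at B3LYP-D3(BJ)/def2-SVP in the gas phase stands at 54.9 kcal/mol above the minimum at the reactant end of the path; C9-C3 is 2.41 Å long (bond order 0.55), C8-O7 is 1.55 Å long (0.82), C9-C8 is 2.25 Å long (0.06), C3-O7 is 2.43 Å long (0.05). The blind forecast that the oxygen would close onto C8 after C9-C3 formed does not hold: C8-O7 is ahead of C9-C3 here.

At 74% of that stretch the path is not yet at its end: the energy there lies 50.0 kcal/mol above the minimum at the product end of the path. The step has a reaction energy of 4.9 kcal/mol in electronic energy between the minima at the two ends of the path at B3LYP-D3(BJ)/def2-SVP in the gas phase.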